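Let us put both molecules on the board, `CC[C:1]#[N+:7][N-:4]c1ccccc1` and `CO[C:5]#[CH:9]`. In the molecule with the phenyl ring, C1 carries an ethyl group and is tied to N7 by a triple bond. N7 has the formal plus charge, N4 has the formal minus charge, and N4 carries the phenyl ring. In the other molecule a triple bond joins C5 and C9: C5 carries a methoxy group through its oxygen, and C9 carries one hydrogen.

Now we write the whole step as drawn: `CC[C:1]#[N+:7][N-:4]c1ccccc1.CO[C:5]#[CH:9]>>CC[c:1]1[n:7][n:4](-c2ccccc2)[c:5](OC)[cH:9]1`. As drawn, from left to right, this step is a 1,3-dipolar cycloaddition of a nitrile imine to an alkyne.

We can read the new connections straight off the drawing. C1-C9 forms, N4-C5 forms, and the product holds a ring of five atoms: C1, N7, N4, C5 and C9. The phenyl ring stays on N4 and the methoxy group stays on C5, so these two groups end up on neighbouring ring atoms. The ethyl group stays on C1, next to C9 with its hydrogen.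

That leaves us with questions the drawing cannot answer. How high is the saddle point of this step? How much energy separates the two sides? And how far does each of those numbers differ from one level of theory to another?

We have one set of structures to work with: the saddle point and the minima on both sides are optimised at B3LYP-D3(BJ)/def2-SVP, and each other level on our list is a single point on those geometries. What follows is electronic energy at B3LYP-D3(BJ)/def2-SVP in the gas phase wherever nothing else is named, with each barrier counted from the separated molecules. The calculation finds a 4.1 kcal/mol barrier at B3LYP-D3(BJ)/def2-SVP in the gas phase, in electronic energy, above the separated molecules. For the two sides it has a reaction energy of -113.4 kcal/mol at B3LYP-D3(BJ)/def2-SVP in the gas phase, in electronic energy, between the separate, relaxed molecules of the two sides.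

Let us begin the tour with B3LYP/def2-SVP, whose name differs from the geometry's own level by the dispersion term. Here the climb comes out as a 10.2 kcal/mol barrier at B3LYP/def2-SVP//B3LYP-D3(BJ)/def2-SVP in the gas phase, in electronic energy, above the separated molecules. Beside it we write a reaction energy of -106.3 kcal/mol at B3LYP/def2-SVP//B3LYP-D3(BJ)/def2-SVP in the gas phase, in electronic energy, between the separate, relaxed molecules of the two sides. At B3LYP-D3(BJ)/def2-SVP, in electronic energy, the D3(BJ) dispersion term lowers the barrier, counted from the separated molecules, by 6.1 kcal/mol.

Three levels remain on our list, and they share one basis set, a different one from the optimisation. Each gets three entries on the board: barrier, reaction energy, and shift against the geometry's own level.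

The next line opens with a 5.9 kcal/mol barrier at PBE0-D3(BJ)/def2-TZVP//B3LYP-D3(BJ)/def2-SVP in the gas phase, in electronic energy, above the separated molecules. Its second entry is a reaction energy of -116.5 kcal/mol at PBE0-D3(BJ)/def2-TZVP//B3LYP-D3(BJ)/def2-SVP in the gas phase, in electronic energy, between the separate, relaxed molecules of the two sides. Set against B3LYP-D3(BJ)/def2-SVP, PBE0-D3(BJ)/def2-TZVP//B3LYP-D3(BJ)/def2-SVP raises the barrier, counted from the separated molecules, by 1.8 kcal/mol, both in electronic energy in the gas phase.

Then come two levels whose names begin alike. The calculation has a 7.0 kcal/mol barrier at ωB97M-V/def2-TZVP//B3LYP-D3(BJ)/def2-SVP in the gas phase, in electronic energy, above the separated molecules. Next to it stands a reaction energy of -116.1 kcal/mol at ωB97M-V/def2-TZVP//B3LYP-D3(BJ)/def2-SVP in the gas phase, in electronic energy, between the separate, relaxed molecules of the two sides. Set against B3LYP-D3(BJ)/def2-SVP, ωB97M-V/def2-TZVP//B3LYP-D3(BJ)/def2-SVP raises the barrier, counted from the separated molecules, by 2.9 kcal/mol, both in electronic energy in the gas phase.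

The last line on the board holds a 9.3 kcal/mol barrier at ωB97X-D/def2-TZVP//B3LYP-D3(BJ)/def2-SVP in the gas phase, in electronic energy, above the separated molecules. We add a reaction energy of -113.9 kcal/mol at ωB97X-D/def2-TZVP//B3LYP-D3(BJ)/def2-SVP in the gas phase, in electronic energy, between the separate, relaxed molecules of the two sides. Set against B3LYP-D3(BJ)/def2-SVP, ωB97X-D/def2-TZVP//B3LYP-D3(BJ)/def2-SVP raises the barrier, counted from the separated molecules, by 5.2 kcal/mol, both in electronic energy in the gas phase.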